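`c1cc([C:1]#[N+:9][CH-:10][C:5]2=[C:8]([CH3:4])CCC2)ccn1>>c1cc(/[CH:1]=[N:9]/[CH:10]=[C:5]2/CCC[C:8]2=[CH2:4])ccn1`

`CCC[C:1]#[N+:9][CH-:10][C:5]1=[C:8]([CH3:4])CCC1>>CCC/[CH:1]=[N:9]/[CH:10]=[C:5]1/CCC[C:8]1=[CH2:4]`

One class holds both reactions shown: taken from left to right as drawn, either one is a [1,6] shift of hydrogen from a methyl group, cis to the dipole on the far carbon of the vinyl group, to the nitrile carbon of a C-vinyl nitrile ylide, giving a 2-azatriene.

The 4-pyridyl member and the propyl member share everything around the reacting atoms: a five-membered carbon ring holding C5 and C8 side by side, the methyl carbon C4 on C8, and the chain C10, N9, C1 attached to C5. On the left-hand side of each reaction stands the ylide. C1 is triple-bonded to N9, N9 carries a plus charge, and C10 carries a minus charge and one hydrogen. C5 and C8 are joined by the ring double bond, and H4 is one of the three hydrogens on C4. On the right-hand side stands a neutral molecule in which C1 bears the former H4 and C4 is a methylene end. The new bond H4-C1 forms and H4-C4 is lost. C4-C8 rises to a double bond, C5-C10 rises to a double bond, and C8-C5 drops to a single bond. The carbon-nitrogen triple bond of the left-hand side is a double bond on the right-hand side, and both formal charges are gone. One group is changed from one member to the other, and it sits on C1 itself, an atom whose bonds change, on both sides of the arrow. In the 4-pyridyl member C1 is bonded to a pyridine ring carbon opposite the ring nitrogen. In the propyl member C1 is bonded to the end carbon of a three-carbon chain.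

Two reaction energies within 1.0 kcal/mol of each other are too close to call; otherwise the more negative one is named as the lower; structures are not part of the comparison: reactants and products are those of B3LYP-D3(BJ)/def2-SVP, and so are the harmonic frequencies; the four reaction energies are computed at B3LYP-D3(BJ)/def2-SVP for the gas phase; either member's reaction energy is a difference between the reactant and the product, each at its lowest located minimum: right-hand side less left-hand side; zero-point correction means adding, for each molecule, the energy that its harmonic vibrations keep at absolute zero.

The 4-pyridyl member's reaction energy in electronic energy amounts to -22.0 kcal/mol, the propyl member's to -20.0 kcal/mol; the difference comes to 2.0 kcal/mol, and the lower value belongs to the 4-pyridyl member.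

In the zero-point-corrected energy the 4-pyridyl member shows a reaction energy of -21.0 kcal/mol, the propyl member one of -19.1 kcal/mol; the difference comes to 1.9 kcal/mol, and the lower value belongs to the 4-pyridyl member.

The propyl member's reaction energy less the 4-pyridyl member's equals the energy of an exchange on paper, in which the propyl member's reaction runs forwards and the 4-pyridyl member's backwards.

The shifts from electronic energy to the zero-point-corrected energy are +1.0 kcal/mol (the 4-pyridyl member) and +0.9 kcal/mol (the propyl member); that takes the difference from +2.0 kcal/mol to +1.9 kcal/mol: a change of 0.1 kcal/mol.

From 113 reactions of this class 123 pairs were formed and counted: a reaction energy shifts by 1.0 kcal/mol in the median, a difference by 0.2 kcal/mol (sizes only); eight in ten differences change by 0.3 kcal/mol at most; a lower member is named in electronic energy in 88 pairs; in the zero-point-corrected energy that member stays lower in 85, gives way in none, and the call is too close in 3; this pair is one of the pairs counted for the class.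

For a pair of the class that was not counted, take the difference in the zero-point-corrected energy to be its value in electronic energy: within 0.3 kcal/mol of that value eight times out of ten; of the 88 ranked pairs the ranking survives in 85; one reaction energy alone shifts by 1.0 kcal/mol in the median, at least double the 0.2 kcal/mol of a difference; the 0.3 kcal/mol reflects how the differences scatter, not how accurate the harmonic treatment is.

In this pair the difference changes by 0.1 kcal/mol, within the rule's 0.3 kcal/mol; and the 4-pyridyl member keeps the lower reaction energy from electronic energy to the zero-point-corrected energy.

How often such an estimate holds was counted on some computed cases of the class; for further cases it may hold less often.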